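`N#CC[N:2]1[CH2:8][CH2:7][C:5]1=O`

On the nitrogen N2 of the reactant sits a cyanomethyl group, on the neighbouring ring carbon C5 a carbonyl oxygen, and C7 and C8 are methylene carbons, as drawn: `N#CC[N:2]1[CH2:8][CH2:7][C:5]1=O>>N#CC[N:2]=[C:5]=O.[CH2:8]=[CH2:7]`. As drawn, from left to right, this step is a [2+2] cycloreversion of a beta-lactam to an alkene and an isocyanate.

How are these atoms joined? They form a four-membered ring in which N2 is bonded to C5 and C8, and C7 links C8 to C5.

Which bonds change? C7-C5 breaks and C8-N2 breaks, and the ring is gone.

What is new in the products? N2-C5 rises to a double bond, and C5 now bears two double bonds, one to N2 and one to oxygen. C7-C8 rises to a double bond, and its two carbons leave as ethylene.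

Both barriers are electronic energies in the gas phase, counted from the reactant at its lowest located minimum, on geometries from B3LYP-D3(BJ)/def2-SVP. +0.1 kcal/mol: by so much this step's barrier moves from B3LYP/def2-SVP, 56.9 kcal/mol, to B3LYP-D3(BJ)/def2-SVP, 57.0 kcal/mol. The moves of 46 steps computed alike in its class have the median 0.0 kcal/mol; eight of ten moves range from -0.4 kcal/mol to +0.3 kcal/mol: this step lies inside that span. A small median move, 0.0 kcal/mol: the allowance is what to mind; the barrier at B3LYP-D3(BJ)/def2-SVP of a next step computed alike is estimated by its barrier at B3LYP/def2-SVP with the class's median added, give or take 0.4 kcal/mol: in eight of ten cases or more a counted step stayed within the allowance. This step's own barriers, 56.9 kcal/mol at B3LYP/def2-SVP and 57.0 kcal/mol at B3LYP-D3(BJ)/def2-SVP, differ by 0.1 kcal/mol; the class's median added gives a sum of 56.9 kcal/mol, 0.1 kcal/mol away: within the allowance. This step belongs to the 46 steps counted.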